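`c1ccc([C:7]#[N+:3][S-:1])cc1.COC[C:9]#[CH:4]>>COC[c:9]1[c:7](-c2ccccc2)[n:3][s:1][cH:4]1`

`c1ccc([C:7]#[N+:3][S-:1])cc1.CCO[C:9]#[CH:4]>>CCO[c:9]1[c:7](-c2ccccc2)[n:3][s:1][cH:4]1`

The two reactions shown share their class: either one, taken from left to right as drawn, is a 1,3-dipolar cycloaddition of a nitrile sulfide to an alkyne.

The methoxymethyl member and the ethoxy member share one left-hand molecule, the nitrile sulfide, with its atoms in the line S1, N3, C7. S1 carries a formal negative charge, N3 a formal positive charge, and C7 bears the phenyl ring. The other left-hand molecule is in each case an alkyne, with C9 and C4 joined by a triple bond and a hydrogen on C4. The right-hand side of each reaction is one molecule built on a five-membered ring of three carbons, one nitrogen and one sulfur. It has two bonds that the left-hand side lacks: C7-C9 and S1-C4 form, and the ring closes. The triple bonds C7-N3 and C9-C4 are gone, and each of these atom pairs stays joined by a bond of the ring. The formal charges on S1 and N3 are gone as well.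

The one changed group stands on C9. In the methoxymethyl member it is bonded to C9 through its methylene carbon, and its oxygen lies one atom away from C9. In the ethoxy member it is bonded to C9 through its oxygen. On both sides of each reaction the group sits directly on C9, an atom whose bonds change: on the left an alkyne carbon, on the right the ring carbon between C7 and C4.

In the solvent model no structure is relaxed again: reactants and products stand as optimised in the gas phase; the four reaction energies are electronic energies, computed at B3LYP-D3(BJ)/def2-SVP; lower means further towards the negative; at 1.0 kcal/mol or less apart, two reaction energies are too close to call; a reaction energy is, for both members, the difference between the separate, relaxed molecules of the two sides, left-hand side subtracted from right-hand side.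

In the gas phase the methoxymethyl member shows a reaction energy of -81.6 kcal/mol, the ethoxy member one of -84.3 kcal/mol: a difference of 2.7 kcal/mol, and the ethoxy member lies lower.

In a conductor-like polarizable continuum model of acetonitrile, -78.0 kcal/mol is computed as the reaction energy of the methoxymethyl member, -80.7 kcal/mol as that of the ethoxy member; the difference comes to 2.7 kcal/mol, and the lower value belongs to the ethoxy member.

Run the ethoxy member's reaction forwards and the methoxymethyl member's backwards, on paper: the energy of that exchange is the ethoxy member's reaction energy less the methoxymethyl member's.

From the gas phase to the conductor-like model of acetonitrile, +3.6 kcal/mol is the shift of the methoxymethyl member's reaction energy and +3.6 kcal/mol that of the ethoxy member's; the difference is -2.7 kcal/mol both times: unchanged to the tenth.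

In this class, where 434 pairs of 325 reactions are counted, this change of medium shifts a reaction energy by 3.4 kcal/mol and the difference within a pair by 0.4 kcal/mol, median sizes; in eight pairs out of ten the difference changes by at most 0.9 kcal/mol; a lower member can be named in the gas phase in 229 pairs: in the conductor-like model of acetonitrile the same member is lower in 196, the other in 6, and the call is too close in 27; this pair is one of the pairs counted for the class.

In the case of one more pair from this class, take the difference in the conductor-like model of acetonitrile to be its value in the gas phase: within 0.9 kcal/mol of that value eight times out of ten; of the 229 ranked pairs the ranking survives in 196; one reaction energy alone shifts by 3.4 kcal/mol in the median, at least double the 0.4 kcal/mol of a difference; whether the continuum model is right in itself, these counts do not say.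

In this pair the difference is the same to the tenth at both settings, within the rule's 0.9 kcal/mol; the ranking is the same both times: the ethoxy member lies lower in the gas phase and in the conductor-like model of acetonitrile.

How often such an estimate holds was counted on some computed cases of the class; for further cases it may hold less often.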